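`C[CH:4]([C-:7]=[NH2+:1])[CH3:6]`

You start with two methyl groups and a hydrogen on C4, right next to C7, in the reaction `C[CH:4]([C-:7]=[NH2+:1])[CH3:6]>>C/[CH:4]=[C:7](\[NH2:1])[CH3:6]`.

The bonds that change in this step: a carbon-carbon bond forms, a carbon-carbon bond breaks, a carbon-carbon single bond becomes a double bond and a carbon-nitrogen double bond becomes a single bond; the members of its class, steps that start from one molecule, drawn from a public data set and recomputed here, share this pattern. In the steps of one class the same bonds change and the same ones share an atom; the members have at most 10 non-hydrogen atoms.

What is the reactant? C4 is the central carbon of an isopropyl group, and one of its two methyl groups carries the label C6, the other none. That isopropyl group sits on C7, which bears a formal negative charge and has no hydrogen. C7 is double-bonded to N1, and N1 carries two hydrogens and a formal positive charge. Which bonds change? C6 is the methyl carbon that changes partners: the new bond C6-C7 forms and C6-C4 breaks. C7-N1 drops to a single bond, and C7-C4 rises to a double bond. At the saddle point C4, C6 and C7 make up a three-membered ring, and N1 lies outside it. And what do you get? The product is an uncharged enamine: C7 now bears the amino group N1 and the methyl group C6, and C4 bears a hydrogen and the unlabelled methyl group.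

Geometries from B3LYP-D3(BJ)/def2-SVP; on them electronic energies in the gas phase, barriers from the minimum at the reactant end of the path. From B3LYP/def2-SVP to B3LYP-D3(BJ)/def2-SVP this step's barrier goes from 41.2 kcal/mol to 41.3 kcal/mol: by +0.1 kcal/mol. The class's own record, 137 steps computed alike: a median move of +0.2 kcal/mol, eight of ten from -0.4 kcal/mol to +0.6 kcal/mol: this step lies inside that span. A small median move, +0.2 kcal/mol: the allowance is what to mind; for a next step of this class computed alike, add the class's median to its barrier at B3LYP/def2-SVP and allow 0.6 kcal/mol either way for the barrier at B3LYP-D3(BJ)/def2-SVP: it held in eight of ten or more of these steps. If nothing is added, this step's barrier at B3LYP/def2-SVP is 0.1 kcal/mol off the one at B3LYP-D3(BJ)/def2-SVP; the class's median added gives a sum of 41.4 kcal/mol, 0.1 kcal/mol away: within the allowance. This step belongs to the 137 steps counted.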